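`O=[C:1]1[CH:5]=[C:8](C(F)(F)F)[C@H:6]1c1ccco1`

C1-C6, C1-C5, C8-C6 and C5-C8 are the four bonds at stake in `O=[C:1]1[CH:5]=[C:8](C(F)(F)F)[C@H:6]1c1ccco1>>O=[C:1]=[CH:5]/[C:8](C(F)(F)F)=[CH:6]\c1ccco1`. The step drawn here, read from left to right, is an electrocyclic ring opening of a cyclobutenone to a vinylketene.

What does the reactant hold at these atoms? `O=[C:1]1[CH:5]=[C:8](C(F)(F)F)[C@H:6]1c1ccco1` is a four-membered ring of carbon atoms, running C1, C5, C8, C6 and back to C1. C1 carries the carbonyl oxygen and is singly bonded to both C5 and C6. C5 bears one hydrogen and is joined to C8 by the ring's double bond. C8 carries the trifluoromethyl group. C6 is the saturated ring carbon, drawn as a stereocentre; it bears one hydrogen and a furan ring, attached through the carbon next to the furan oxygen.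

Which bond is lost? C1-C6 breaks, between the carbonyl carbon and the saturated carbon, and this one cut opens the ring. No bond forms between atoms that were unconnected in the reactant, so the four carbons stay linked as an open chain: C1, C5, C8, C6.

What is new in the product `O=[C:1]=[CH:5]/[C:8](=[CH:6]\c1ccco1)C(F)(F)F`? C1-C5 rises to a double bond, and C1 now bears two double bonds, one to oxygen and one to C5. C8-C6 rises to a double bond, and C5-C8 drops to a single bond. C6 is no longer a stereocentre: it bears its hydrogen and the furan ring at the end of the chain. Across C8-C6, the furan ring is drawn on the same side as C5, opposite the trifluoromethyl group.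

Counted from the minimum at the reactant end of the path: electronic energies, gas phase, geometries from B3LYP-D3(BJ)/def2-SVP throughout. 25.2 kcal/mol at B3LYP/def2-SVP, 24.6 kcal/mol at B3LYP-D3(BJ)/def2-SVP: this step's barrier moves by -0.6 kcal/mol between the two. The 91 steps of its class computed alike show -0.6 kcal/mol in the median for that change, eight of ten between -1.0 kcal/mol and -0.3 kcal/mol: this step lies inside that span. What to allow for on a next step of this class computed alike: 0.4 kcal/mol around the barrier at B3LYP/def2-SVP with the class's median added, as in eight of ten or more of these steps. On this step itself 25.2 kcal/mol with the median added gives 24.6 kcal/mol, 0.0 kcal/mol from the 24.6 kcal/mol at B3LYP-D3(BJ)/def2-SVP: within that allowance.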